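Bonds to make and break in `[H]/N=[CH:6]\[O:5][CH2:2]O>>O[CH:2]=[O:5].N=[CH2:6]`: C6-H2 to make, C2-H2 and C6-O5 to break, with C2-O5 the bond that changes order. In this step, as in every member of its class, a carbon-hydrogen bond forms, a carbon-hydrogen bond breaks, a carbon-oxygen bond breaks and a carbon-oxygen single bond becomes a double bond; the members are steps that start from one molecule, all from two public data sets and recomputed here. In the steps of one class the same bonds change and the same ones share an atom; the members have at most 9 non-hydrogen atoms. The reactant is an open, uncharged chain of five non-hydrogen atoms: nitrogen, C6, O5, C2 and a hydroxyl oxygen, in that order. C6 is the imine carbon: it has a double bond to a nitrogen that bears one hydrogen, a single bond to O5, and one hydrogen of its own. O5 is the link between the two carbons and bears no hydrogen. C2 is the carbon with two oxygens on it, O5 and the hydroxyl oxygen, and it carries two hydrogens, of which H2 is the one that moves. C6 has no bond to H2 in the reactant. At the saddle point C6, O5, C2 and H2 make up a ring of four atoms. The step gives two uncharged molecules. One is formic acid: C2 now bears a double bond to O5, the hydroxyl group and one hydrogen. The other is methanimine: C6 now bears two hydrogens, one of them the former H2, and the double bond to nitrogen. The two barriers told here count from the minimum at the reactant end of the path; in this class one molecule passes through the saddle point; all at B3LYP-D3(BJ)/def2-SVP in the gas phase, the geometries and harmonic frequencies too. No vibration is ever at rest; what all of them keep at absolute zero is the zero-point energy, and its change enters the barrier. This step's barrier is 68.3 kcal/mol in electronic energy and 63.8 kcal/mol with zero-point energy: a correction of -4.5 kcal/mol. Four in five of 63 counted steps of the class show a correction from -5.5 kcal/mol to -3.4 kcal/mol, median -4.3 kcal/mol; this step's correction lies inside that range. Taking 4.3 kcal/mol off the electronic barrier of each of these steps gave the one with zero-point energy to within 1.2 kcal/mol in at least four cases in five: the margin to keep. 68.3 kcal/mol less 4.3 kcal/mol leaves 64.0 kcal/mol; computed: 63.8 kcal/mol; the gap, 0.2 kcal/mol, lies inside the margin.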